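Look at the groups on and next to the reacting atoms in this reaction: `C[Se@:3](=[O:5])[CH2:6][CH2:1]CC#N>>C[Se:3][OH:5].N#CC[CH:1]=[CH2:6]`. As drawn, from left to right, this step is a selenoxide syn elimination.

What does Se3 carry on the left? You can count three groups on it: a methyl group, the oxygen O5 joined by a double bond, and the methylene carbon C6. The drawing marks Se3 as a stereocentre, and it shows no formal charge on Se3 or on O5.

What stands next to C6? C6 is joined to C1, a second methylene carbon, and one of the two hydrogens on C1 moves in this step: that is H1. What else sits on C1? It bears a further methylene group, and that group carries the cyano group. None of the atoms of the cyano group has a label, and its triple bond is drawn the same on both sides. So you have one chain, running from Se3 through C6 and C1 to the nitrile end, with O5 on one reacting atom and H1 on another.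

Which bonds have to change? Two bonds break: H1-C1 and C6-Se3. One new bond forms: H1-O5. And C1-C6 rises to a double bond.

How many molecules do you get? One molecule stands on the left and two stand on the right. In `C[Se:3][OH:5]`, O5 now bears the former H1 and is joined to Se3 by a single bond, and Se3 holds the methyl group and O5. In `[CH2:6]=[CH:1]CC#N`, C6 is a methylene end, and C1 bears one hydrogen and the methylene group that carries the cyano group.

Counted from the reactant at its lowest located minimum; in this class one molecule passes through the saddle point; all at B3LYP-D3(BJ)/def2-SVP, geometries and harmonic frequencies too, as an ideal gas at 298.15 K and 1 atm. The Gibbs free energy of activation is the electronic barrier plus the changes in zero-point energy and thermal enthalpy, plus the entropy term, which is minus the temperature times the change in entropy. This reaction's barrier: 19.9 kcal/mol in electronic energy, 16.2 kcal/mol in free energy; the correction is -3.7 kcal/mol. 69 reactions counted for the class: a median correction of -3.6 kcal/mol, four in five between -4.3 kcal/mol and -3.0 kcal/mol; here it lies inside that range. What to try on a further reaction of the class: take off 3.6 kcal/mol, allow a margin of 0.7 kcal/mol; at least four cases in five stayed inside that. 19.9 kcal/mol less 3.6 kcal/mol leaves 16.3 kcal/mol; computed: 16.2 kcal/mol; the gap, 0.1 kcal/mol, lies inside the margin.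

How often such an estimate holds was counted on some computed cases of the class; for further cases it may hold less often.

This step's electronic barrier is better taken from ωB97M-V/def2-TZVP, which on the same geometries gives 27.2 kcal/mol.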